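The starting structure `COc1ccccc1C1=CCO[S@@](=O)C1` is a six-membered ring of four carbons, one oxygen and one sulfur. In the labelled drawing, `COc1ccccc1[C:6]1=[CH:2][CH2:9][O:5][S@@:1](=O)[CH2:8]1`, sulfur S1 carries an exocyclic oxygen and is bonded within the ring to O5 and C8. C6 bears the aryl group, a benzene ring with a methoxy group ortho to the point of attachment, and is joined to C2 by a double bond. C8 is a methylene group between C6 and S1, and C9 is a methylene group between C2 and O5. The two heteroatoms of the ring therefore sit on the two methylene ends, and the aryl group sits next to one of them.

The change is written `COc1ccccc1[C:6]1=[CH:2][CH2:9][O:5][S@@:1](=O)[CH2:8]1>>COc1ccccc1[C:6]([CH:2]=[CH2:9])=[CH2:8].O=[S:1]=[O:5]`. Two ring bonds break, C8-S1 and C9-O5. On the carbon side, C8-C6 rises to a double bond, C2-C9 rises to a double bond and C6-C2 drops to a single bond; on the sulfur side, O5-S1 rises to a double bond. The products are the diene `C=CC(=C)c1ccccc1OC` and sulfur dioxide, `O=S=O`. Both rival paths share this list of bonds, and in both transition states the reacting atoms form a ring of six atoms. They go by two names, exo and endo.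

The forecaster pictured the sulfinyl oxygen tucked over the emerging diene in the endo arrangement and pointing away from it in the exo arrangement. The forecaster assumed a strongly polarised sulfur-oxygen bond in the transition state. It reasoned that the lone pairs of that oxygen would interact with the forming diene orbitals, and that the partial positive charge on sulfur would sit closer to the carbon framework. The forecaster expected this attraction to stabilise the endo saddle point and to be absent from the exo saddle point. It reasoned that one saddle point would serve both directions, so the extrusion barrier would fall with it. The forecaster argued that the aryl ring would feed electron density into the diene fragment and reinforce the attraction. It thought that the aryl ring would stand twisted out of the ring plane and leave the endo oxygen room. The forecaster expected that the endo path would have the lower barrier.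

Unless something else is named, an energy here is an electronic energy at ωB97M-V/def2-TZVP on geometries from B3LYP-D3(BJ)/def2-SVP in the gas phase, and a barrier is counted from the reactant at its lowest located minimum. The blind forecast that the endo path would have the lower barrier does not hold: the barrier in electronic energy above the reactant at its lowest located minimum at ωB97M-V/def2-TZVP//B3LYP-D3(BJ)/def2-SVP in the gas phase on the exo path, 25.5 kcal/mol, and that on the endo path, 24.9 kcal/mol, are about the same.

For the exo and endo saddle points set side by side, the barrier in electronic energy above the reactant at its lowest located minimum at ωB97M-V/def2-TZVP//B3LYP-D3(BJ)/def2-SVP in the gas phase of the endo path and that of the exo path lie 0.6 kcal/mol apart, which counts as about the same. As for the choice between the two routes, the endo path and the exo path lie too close to name a winner.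

The saddle points themselves come next. By bond order is meant the Wiberg bond order in the IAO basis, at B3LYP-D3(BJ)/def2-SVP. How far have the breaking bonds C8-S1 and C9-O5 come on each path? The two paths are about the same in the mean share of their change in bond order that the two breaking bonds have made, the share of its change in bond order that C8-S1 has made, the share of its change in bond order that C9-O5 has made and the synchronicity, all at the transition state. In position along the reaction coordinate, the transition state is central in both paths.

Both paths end at the same diene and the same sulfur dioxide, separated and relaxed. For the energy of that end point, the reaction energy in electronic energy between the separate, relaxed molecules of the two sides at ωB97M-V/def2-TZVP//B3LYP-D3(BJ)/def2-SVP in the gas phase on the exo path, 11.1 kcal/mol, and that on the endo path, 11.1 kcal/mol, are about the same. From the geometry optimisation itself comes a further pair of barriers, and the barrier in electronic energy above the reactant at its lowest located minimum at B3LYP-D3(BJ)/def2-SVP in the gas phase on the endo path, 19.6 kcal/mol, is lower than that on the exo path, 20.9 kcal/mol.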